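`C[C:2]1=[C:11](C=O)[C@@H:10]2[O:3][C:5](=O)[C@@:6]1(C(F)(F)F)[CH:8]=[CH:4]2`

Bonds to make and break, labels C6-C5 and C10-O3 at the centre of it: `C[C:2]1=[C:11](C=O)[C@@H:10]2[O:3][C:5](=O)[C@@:6]1(C(F)(F)F)[CH:8]=[CH:4]2>>O=[C:5]=[O:3].C[c:2]1[c:6](C(F)(F)F)[cH:8][cH:4][cH:10][c:11]1C=O`. The step drawn here, read from left to right, is a retro-Diels-Alder loss of carbon dioxide from the bicyclic adduct of a 2-pyrone and an alkyne. C6-C5 and C10-O3 break, and the drawing has no new bond between atoms that were apart. The reactant is a bicycle with bridgeheads C6 and C10, joined by three bridges of two atoms each: C2-C11, a carbon-carbon double bond; C8-C4, a second carbon-carbon double bond; and C5-O3, the ring ester. Any two bridges with the bridgeheads make a six-membered ring. C6 bears the trifluoromethyl group and C10 a hydrogen. C2 carries a methyl group, C11 a formyl group, and C8 and C4 one hydrogen each. C5 is the carbonyl carbon of the ester, and O3 is its ring oxygen, bonded to C10. The ester bridge leaves as carbon dioxide: O3-C5 rises to a double bond, and C5 now bears two oxygens and nothing else. The six carbons C2, C11, C10, C4, C8 and C6 remain as a benzene ring, newly aromatic in this step. C6 and C10 now each bond to two ring carbons and one further atom. C6-C8, C6-C2, C4-C10 and C10-C11, drawn single in the reactant, gain double-bond character in that ring; C2-C11 and C8-C4 are now aromatic ring bonds like those four. Electronic energies in the gas phase, barriers from the reactant at its lowest located minimum; both levels on geometries from B3LYP-D3(BJ)/def2-SVP. 16.6 kcal/mol at B3LYP/def2-SVP, 16.4 kcal/mol at B3LYP-D3(BJ)/def2-SVP: this step's barrier moves by -0.2 kcal/mol between the two. For that change the class's median is -0.4 kcal/mol over 357 steps computed alike; eight of ten lie between -0.7 kcal/mol and -0.1 kcal/mol; this step lies inside that span. For a next step of this class computed alike: add the class's median to the barrier at B3LYP/def2-SVP and allow for 0.3 kcal/mol: in eight of ten or more of these steps the sum lay that near the barrier at B3LYP-D3(BJ)/def2-SVP. This step itself: 16.6 kcal/mol at B3LYP/def2-SVP against 16.4 kcal/mol at B3LYP-D3(BJ)/def2-SVP, 0.2 kcal/mol apart; with the median added 16.2 kcal/mol, 0.2 kcal/mol apart: within the allowance. The 357 steps counted include this step.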